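`c1csc(/[CH:4]=[CH:1]/[CH:5]=[CH2:7])c1.C/[CH:2]=[CH:8]\C=O`

Question: how high is the barrier of this step, and what exactly does the number called the barrier count?

Six atoms form the ring in which the bonds change, C7, C5, C1, C4, C2 and C8, in the reaction `c1csc(/[CH:4]=[CH:1]/[CH:5]=[CH2:7])c1.C/[CH:2]=[CH:8]\C=O>>C[C@H:2]1[C@H:4](c2cccs2)[CH:1]=[CH:5][CH2:7][C@H:8]1C=O`. The step drawn here, read from left to right, is a Diels-Alder reaction. Two bonds form: C7-C8 joins the methylene end C7 to C8, which carries the formyl group, and C4-C2 joins C4, which carries the thiophene ring, to C2, which carries the methyl group. In the same step C5-C1 rises to a double bond, while C7-C5, C1-C4 and C8-C2 each drop to a single bond. The product holds a new six-membered carbon ring. The transition state is exo, with the formyl group as the reference group, and s-cis.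

Three things are open. How high does the saddle point stand above the two starting molecules? How does that number respond when one kind of energy replaces another? And from which starting point is the count to run?

Begin with the convention: what follows is electronic energy at ωB97M-V/def2-TZVP on geometries from B3LYP-D3(BJ)/def2-SVP in the gas phase, with each barrier counted from the separated molecules, wherever nothing else is named. On that footing the calculation gives a barrier of 19.3 kcal/mol at ωB97M-V/def2-TZVP//B3LYP-D3(BJ)/def2-SVP in the gas phase, in electronic energy, above the separated molecules. The first correction brings a barrier of 21.2 kcal/mol at ωB97M-V/def2-TZVP//B3LYP-D3(BJ)/def2-SVP in the gas phase, in electronic energy with zero-point energy, above the separated molecules. The next kind of energy on the way brings a barrier of 20.3 kcal/mol at ωB97M-V/def2-TZVP//B3LYP-D3(BJ)/def2-SVP in the gas phase, in enthalpy, above the separated molecules.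

The next quantity is the one that enters the rate constant, the gap between the transition state and the starting point of the count. The saddle point now stands at a barrier of 34.9 kcal/mol at ωB97M-V/def2-TZVP//B3LYP-D3(BJ)/def2-SVP in the gas phase, in free energy (harmonic, 1 atm), above the separated molecules. A different treatment of the low modes gives a barrier of 35.6 kcal/mol at ωB97M-V/def2-TZVP//B3LYP-D3(BJ)/def2-SVP in the gas phase, in free energy (low modes after Grimme, 1 atm), above the separated molecules. The standard state is the last setting to change, and the count ends at a barrier of 33.7 kcal/mol at ωB97M-V/def2-TZVP//B3LYP-D3(BJ)/def2-SVP in the gas phase, in free energy (low modes after Grimme, 1 M), above the separated molecules.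

The starting point is a separate choice. The two partners also form a complex, which offers a second zero. From that zero the saddle point stands at a barrier of 23.3 kcal/mol at ωB97M-V/def2-TZVP//B3LYP-D3(BJ)/def2-SVP in the gas phase, in electronic energy, above the complex of the two partners. The same zero yields a barrier of 26.1 kcal/mol at ωB97M-V/def2-TZVP//B3LYP-D3(BJ)/def2-SVP in the gas phase, in free energy (low modes after Grimme, 1 M), above the complex of the two partners.

How far apart do the two zeros lie? Counted from the complex of the two partners the barrier in electronic energy at B3LYP-D3(BJ)/def2-SVP in the gas phase is 5.7 kcal/mol higher than counted from the separated molecules. Keep basis-set superposition in mind: with a double-zeta basis, partners that sit close use each other's basis functions, so the complex and the saddle point both come out a few kcal/mol too low relative to the separated molecules.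

Where does the step lead? The path shows a reaction energy of -29.6 kcal/mol at B3LYP-D3(BJ)/def2-SVP in the gas phase, in electronic energy, between the minima at the two ends of the path. The step has a reaction energy of -37.1 kcal/mol at ωB97M-V/def2-TZVP//B3LYP-D3(BJ)/def2-SVP in the gas phase, in electronic energy, between the minima at the two ends of the path.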